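For the step `[CH:1]#[N+:4][CH2-:9].C/[CH:8]=[CH:2]/OC(F)(F)F>>C[C@@H:8]1[CH2:9][N:4]=[CH:1][C@H:2]1OC(F)(F)F`, how high is the barrier at each level of theory, and how far does the number differ from one level to another?

Two bonds have to be made, C1-C2 and C9-C8, and none breaks as drawn. C2-C8 drops to a single bond, and C1-N4 drops from a triple to a double bond. On the ylide side, C1 is the end that carries one hydrogen, C9 is the methylene end with the formal negative charge, and N4 between them has the formal positive charge. The alkene brings C2, which bears the trifluoromethoxy group, and C8, which bears the methyl group. C1 joins C2 and C9 joins C8, so a ring closes, and the ring of the product has five atoms: C1, C2, C8, C9 and N4. The step drawn here, read from left to right, is a 1,3-dipolar cycloaddition of a nitrile ylide to an alkene.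

The saddle point and the minima on both sides were optimised at B3LYP-D3(BJ)/def2-SVP in the gas phase, and every other level is a single point on those structures. How high does the saddle point stand above the two separated molecules? What does each of the other levels do to that number? For the energies, what follows is electronic energy at B3LYP-D3(BJ)/def2-SVP in the gas phase, with each barrier counted from the separated molecules, wherever nothing else is named.

The shifts come first, and two other basis sets open them. Take the triple-zeta basis set: going from B3LYP-D3(BJ)/def2-SVP to B3LYP-D3(BJ)/def2-TZVP//B3LYP-D3(BJ)/def2-SVP, in electronic energy in the gas phase, raises the barrier, counted from the separated molecules, by 2.8 kcal/mol. The second basis set gives a shift of its own: going from B3LYP-D3(BJ)/def2-SVP to B3LYP-D3(BJ)/6-31G(d)//B3LYP-D3(BJ)/def2-SVP, in electronic energy in the gas phase, lowers the barrier, counted from the separated molecules, by 1.5 kcal/mol.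

Three levels remain, and on these the functional is a different one. Here the basis set stays as it was: going from B3LYP-D3(BJ)/def2-SVP to B3LYP/def2-SVP//B3LYP-D3(BJ)/def2-SVP, in electronic energy in the gas phase, raises the barrier, counted from the separated molecules, by 7.5 kcal/mol. On the next one, functional and basis set both differ: going from B3LYP-D3(BJ)/def2-SVP to B3LYP/6-31G(d)//B3LYP-D3(BJ)/def2-SVP, in electronic energy in the gas phase, raises the barrier, counted from the separated molecules, by 6.1 kcal/mol. The last level carries a functional of another name: going from B3LYP-D3(BJ)/def2-SVP to M06-2X/6-31G(d)//B3LYP-D3(BJ)/def2-SVP, in electronic energy in the gas phase, moves the barrier, counted from the separated molecules, by 0.4 kcal/mol: the two values count as about the same.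

Now the barriers themselves, in the same order. The starting value for the closure of C1-C2 and C9-C8 is a 6.8 kcal/mol barrier in electronic energy above the separated molecules at B3LYP-D3(BJ)/def2-SVP in the gas phase. The series continues with a 9.6 kcal/mol barrier in electronic energy above the separated molecules at B3LYP-D3(BJ)/def2-TZVP//B3LYP-D3(BJ)/def2-SVP in the gas phase. Next stands a 5.3 kcal/mol barrier in electronic energy above the separated molecules at B3LYP-D3(BJ)/6-31G(d)//B3LYP-D3(BJ)/def2-SVP in the gas phase. The fourth entry is a 14.3 kcal/mol barrier in electronic energy above the separated molecules at B3LYP/def2-SVP//B3LYP-D3(BJ)/def2-SVP in the gas phase. The fifth entry is a 12.9 kcal/mol barrier in electronic energy above the separated molecules at B3LYP/6-31G(d)//B3LYP-D3(BJ)/def2-SVP in the gas phase. The series closes with a 6.4 kcal/mol barrier in electronic energy above the separated molecules at M06-2X/6-31G(d)//B3LYP-D3(BJ)/def2-SVP in the gas phase.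

What energy separates the two sides of the step, the two starting molecules and the ring? The calculation gives a reaction energy of -69.4 kcal/mol in electronic energy between the separate, relaxed molecules of the two sides at B3LYP-D3(BJ)/def2-SVP in the gas phase. Taken in the order used above, the next entry is a reaction energy of -64.7 kcal/mol in electronic energy between the separate, relaxed molecules of the two sides at B3LYP-D3(BJ)/def2-TZVP//B3LYP-D3(BJ)/def2-SVP in the gas phase. After it stands a reaction energy of -73.2 kcal/mol in electronic energy between the separate, relaxed molecules of the two sides at B3LYP-D3(BJ)/6-31G(d)//B3LYP-D3(BJ)/def2-SVP in the gas phase. The fourth value is a reaction energy of -63.2 kcal/mol in electronic energy between the separate, relaxed molecules of the two sides at B3LYP/def2-SVP//B3LYP-D3(BJ)/def2-SVP in the gas phase. The fifth value is a reaction energy of -67.0 kcal/mol in electronic energy between the separate, relaxed molecules of the two sides at B3LYP/6-31G(d)//B3LYP-D3(BJ)/def2-SVP in the gas phase. The last entry is a reaction energy of -79.4 kcal/mol in electronic energy between the separate, relaxed molecules of the two sides at M06-2X/6-31G(d)//B3LYP-D3(BJ)/def2-SVP in the gas phase. Outside that comparison, ωB97M-V/def2-TZVP, which benchmarks usually find more accurate, gives this step a reaction energy of -75.8 kcal/mol on the same geometries. ωB97M-V/def2-TZVP also gives this step a barrier of 10.2 kcal/mol, though there it is not clearly the better level.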